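Bonds to make and break at the labelled atoms, read off this drawing: `C[C:7]1=[C:2](C)C[N:8](N)[C:5]1=[O:9]>>C[C:7](=[C:5]=[O:9])[C:2]1(C)C[N:8]1N`. In this step a carbon-nitrogen bond forms, a carbon-nitrogen bond breaks, a carbon-carbon single bond becomes a double bond and a carbon-carbon double bond becomes a single bond; the steps of its class, steps that start from one molecule, taken from two public data sets and computed anew, all share this pattern of bonds between the same elements. The sorting looks at the changing bonds and at which of them share an atom, at nothing beyond in the molecule; the members hold up to 9 non-hydrogen atoms.

By label: N8-C2 forms, N8-C5 breaks, C7-C2 drops to a single bond and C5-C7 rises to a double bond. The reactant is a five-membered lactam whose ring runs C7, C2, a methylene carbon, N8, C5 and back to C7. C7 and C2 share the ring's double bond, and each bears a methyl group. The methylene carbon joins C2 to N8. N8 is the lactam nitrogen and bears an amino group. C5 is the carbonyl carbon, with O9 as its oxygen, and it stands between N8 and C7. At the saddle point, four of the five labelled atoms form a ring, and the other labelled atom lies outside it. The product is a ketene on an aziridine: the new three-membered ring is N8, C2 and the methylene carbon. N8 now bears two ring bonds and the amino group, C2 bears a methyl group and C7 as its substituent, and C5 is the central ketene carbon, doubly bonded to C7 and to O9.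

In this class one molecule passes through the saddle point; level, geometries and harmonic frequencies: B3LYP-D3(BJ)/def2-SVP, gas phase; both barriers count from the minimum at the reactant end of the path. No vibration is ever at rest; what all of them keep at absolute zero is the zero-point energy, and its change enters the barrier. -2.4 kcal/mol: that is the correction of this step, whose barrier is 82.4 kcal/mol in electronic energy and 80.0 kcal/mol with zero-point energy. Four in five of 165 counted steps of the class show a correction from -2.9 kcal/mol to -1.1 kcal/mol, median -1.8 kcal/mol; this step's correction lies inside that range. To estimate a further step of this class, take 1.8 kcal/mol off its electronic barrier and expect to be within 1.1 kcal/mol, as for at least four in five counted steps. 82.4 kcal/mol less 1.8 kcal/mol leaves 80.6 kcal/mol; computed: 80.0 kcal/mol; the gap, 0.6 kcal/mol, lies inside the margin.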